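How high is the barrier for this step on rhodium? Start from the drawing. `[RhH:3]<-1(<-[C-]#[O+])(<-[C-]#[O+])(<-[P](C)(C)C)<-[CH2:2]=[CH:1]1[C@@H](c1c(nc(-c2ccccn2)nc1CCC)O)C>>[Rh:3](<-[C-]#[O+])(<-[C-]#[O+])(<-[P](C)(C)C)[C@@H:1]([CH3:2])[C@@H](c1c(O)nc(nc1CCC)-c1ccccn1)C` An arrow in the drawing marks a ligand atom that lends electrons to the metal, and neighbouring carbons with arrows are held side-on as one unit. The drawing shows an insertion of an alkene into a rhodium-hydrogen bond that gives the branched alkyl. In the drawing C2-H3 forms while Rh3-H3 and Rh3-C2 break. A neural network potential named OrbMol v2 provided both energies and geometries. The ligands on Rh3 at the start include trimethylphosphine and two carbon monoxide ligands. Rh3 also holds H3 and the side-on alkene C1-C2. C1 carries a branched carbon with a methyl group and a six-membered pyrimidine ring, and that ring bears a hydroxyl group, a propyl chain and a pyridyl ring. At the start the alkene lies across the line from Rh3 to H3, so its turn is part of the climb. At the end Rh3 holds C1 as an alkyl carbon, C2 has become a methyl group, and the branched carbon keeps its methyl group and its ring.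

The forecaster saw the kind of step, the drawing and a short note on the start, and no number. It reasoned that the alkene had to turn to bring C2 towards H3, giving up some back-donation from the metal, and it counted that cost in the barrier. It took hydride migration to a side-on alkene as an easy step in itself. It then added a little for crowding, as H3 goes to the unsubstituted C2 and the metal must bond to C1, whose branched neighbour presses against the phosphine and carbonyls. For the end it pictured an alkyl with an open site, perhaps helped by a weak agostic contact, the ring or the hydroxyl group. It weighed the new carbon-hydrogen bond against the lost side-on hold and a strained metal-carbon bond, which left only mild exothermicity. It judged the saddle point early to middling, with H3 still largely bonded to the metal and C2-H3 well short of complete bond formation.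

OrbMol v2 imitates ωB97M-V/def2-TZVPD; a small network taught at that level on similar steps corrected the electronic energies. Electronic energies contain no zero-point energy, and a hydrogen moves in this step. Counting starts at the starting form, with gas-phase electronic energy. The answer is an 18.5 kcal/mol barrier. The path began from one initial conformer. Forms with the ligands rearranged were not computed. The forecast of 12.0 kcal/mol for the barrier came out 6.5 kcal/mol too low. The second minimum sits 2.2 kcal/mol below the first, which leaves a return barrier of 20.7 kcal/mol. For end minus start the guess stood at -4.0 kcal/mol, 1.8 kcal/mol too low. Rh3-H3 passes from 1.57 Å at the start to 1.62 Å at the saddle. On Rh3-H3 in the transition state the forecaster said 1.65 Å, which is 0.03 Å too long. C2-H3 is 1.58 Å in the transition structure and 1.09 Å at the end. The guess for C2-H3 at the transition state, 1.70 Å, lay 0.12 Å too long. Rh3-C2 is 2.28 Å in the transition state, and Rh3-C1 is 2.21 Å in the transition structure. At the transition state the angle C1-Rh3-H3 comes to 78°, and the angle Rh3-H3-C2 measures 91° at the saddle. At the start C1-C2 is 1.39 Å, at the saddle point 1.41 Å, at the end 1.53 Å.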